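How high is the barrier to turning this amide about its central bond? The drawing gives the molecule: `[C:5]([N:3]([CH3:4])[C@@H:7](c1ccc(cc1)OC)CC)([c:6]1[cH:2]nn2c1ncc(C)c2)=[O:1]`. The motion is a turn around the bond from carbon to nitrogen in a tertiary amide. C5 carries O1 and a fused bicycle, joined through C5-C6, with C6 in the pyrazole ring of that bicycle and a methyl group on its other ring. N3 carries the methyl carbon C4 and the benzylic carbon C7, and C7 bears an ethyl group and a methoxyphenyl ring. OrbMol v2 (a neural network potential) supplied both geometries and energies. At the outset C4 stands on the side of O1, and at the finish C7 does.

The forecaster began from the partial double bond at C5-N3, which it took to be lost at the saddle point as the nitrogen lone pair turned out of line with the carbonyl and the nitrogen pyramidalised. It reasoned that the electron-rich fused ring already donated into C5, leaving the amide nitrogen less to offer, and that the branched C7 strained the planar minimum against that ring, strain which twisting partly relieved. With no surrounding medium to favour the polar planar form, it placed the barrier somewhat below that of ordinary dimethyl amides. It judged the rotamers close in energy. At the start it weighed the cost of C7 lying beside the heteroaryl ring against the dispersion gained as the methoxyphenyl ring folded onto the bicycle, and in the end form it saw crowding relieved, with C7 beside O1 and the small C4 facing the ring, but the stacking lost. It thought stacking would win in the gas phase, leaving the end a little higher. At the transition state it pictured C5-N3 stretching to essentially a single bond to a pyramidal nitrogen.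

Barriers start from the starting minimum, as gas-phase electronic energy. The computation finds an 8.1 kcal/mol barrier. The barrier comes from one starting conformer. On the barrier the forecaster offered 14.5 kcal/mol, which is 6.4 kcal/mol too high. The path also gives 13.0 kcal/mol for the reverse step. The second minimum sits 4.9 kcal/mol below the first. For end minus start the guess stood at 0.7 kcal/mol, 5.6 kcal/mol too high.

The geometry comes next. C5-N3 runs from 1.37 Å through 1.43 Å at the top to 1.36 Å. On the axis at the transition state the forecaster named 1.45 Å, which is 0.02 Å too long. The total of the bond angles around N3 moves from 352° through about 345° at the top to 358°. The dihedral angle O1-C5-N3-C7 reads 66° at the top, against about 140° at the outset and about 10° at the finish. The dihedral angle O1-C5-N3-C4 is about -5° at the outset, -69° at the top and about -155° at the finish. At the top both groups on N3 lean toward O1, one on each face of the carbonyl plane. The group joined through C5-C6 turns as well. The tilt about C5-C6, counted from flat, goes from about 50° at the outset to about 10° at the top and to about 30° at the finish. At the top C5-C6 is 1.46 Å; it is 1.49 Å at the outset and 1.48 Å at the finish. C5-O1 stands at 1.21 Å at the top, against 1.22 Å at the outset and 1.23 Å at the finish. The potential was built to copy ωB97M-V/def2-TZVPD. The route needs a final remark. Only one of the two ways over the top was followed.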